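A: On seeing `C=CCSC(=C)SC` next to `C=CCCC(=S)SC`, the forecaster thought of an allyl group that should move from sulfur to carbon through a cyclic array. The labelled reaction is `CS[C:3]([S:2][CH2:1][CH:6]=[CH2:5])=[CH2:7]>>CS[C:3](=[S:2])[CH2:7][CH2:5][CH:6]=[CH2:1]`.

B: Read the atoms off for me.

A: The allyl fragment is C1, C6 and C5. In the reactant it hangs on S2 through C1. In the product it hangs on C7 through C5. The bond C7-C5 forms and S2-C1 breaks. C3-S2 rises to a double bond and C1-C6 rises to a double bond. C7-C3 drops to a single bond and C6-C5 drops to a single bond. The six reacting atoms form a ring at the transition state, and its shape is a boat.

B: How did the forecaster get from there to a barrier?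

A: The forecaster reasoned that the methylthio group on C3 should support the developing thiocarbonyl group. It thought the carbon-sulfur bond would be long and weak, so the shift should be easier than with oxygen. Against this, the forecaster argued that the boat would suffer from eclipsing across the ring and from poor alignment of the two ends, so it should lie above a chair. That is the ground on which its barrier was guessed.

B: And the geometry?

A: The forecaster expected the carbon-sulfur bond to be stretched past its normal length and the carbon-carbon bond to be only partly made. It reasoned that the boat would pull the termini closer, so the forming bond should be the shorter of the two partial bonds. The forecaster judged the thermodynamic drive to be limited and expected bond orders roughly midway, so the transition state should be central.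

B: Then to the optimised saddle point. What does it look like for the new bond?

A: The mode that crosses it has a single imaginary frequency of 373i cm-1, and the path runs in one stage. The optimised structure has C7-C5 measuring 2.30 Å at the transition state, on its way to C7-C5 measuring 1.54 Å at the product end of the path. On that distance, the blind forecast of 2.25 Å for C7-C5 at the transition state was 0.05 Å too short, which counts as a hit.

B: And the bond to sulfur?

A: It starts with S2-C1 measuring 1.86 Å at the reactant end of the path and arrives at S2-C1 measuring 2.37 Å at the transition state. The forecast of 2.38 Å for S2-C1 was 0.01 Å too long, which counts as a hit.

B: How high is the climb?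

A: A word on convention: what follows is free energy (harmonic, 1 M) at ωB97M-V/def2-TZVP on geometries from B3LYP-D3(BJ)/def2-SVP in the gas phase wherever nothing else is named, with each barrier counted from the reactant at its lowest located minimum. Across the functionals tried, on the geometries optimised at B3LYP-D3(BJ)/def2-SVP, the saddle point's and those of the minima on both sides, the barrier in free energy (harmonic, 1 M) above the reactant at its lowest located minimum in the gas phase comes to 20.4 kcal/mol at B3LYP-D3(BJ)/def2-SVP, 21.7 kcal/mol at B3LYP/6-31G(d), 24.9 kcal/mol at M06-2X/6-31G(d), 28.8 kcal/mol at ωB97X-D/def2-TZVP and 28.6 kcal/mol at ωB97M-V/def2-TZVP. As for the height, the blind forecast of 33.0 kcal/mol for the barrier in free energy (harmonic, 1 M) above the reactant at its lowest located minimum at ωB97M-V/def2-TZVP//B3LYP-D3(BJ)/def2-SVP in the gas phase was 4.4 kcal/mol too high.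

B: Does a surrounding medium change anything?

A: In the polar case, going from the gas phase to the SMD (solvation model based on density) continuum model of acetonitrile at B3LYP-D3(BJ)/def2-SVP, in electronic energy, moves the barrier, counted from the reactant at its lowest located minimum, by 0.3 kcal/mol, which counts as about the same. The products lie at a reaction energy of -10.9 kcal/mol in free energy (harmonic, 1 M) between the separate, relaxed molecules of the two sides at ωB97M-V/def2-TZVP//B3LYP-D3(BJ)/def2-SVP in the gas phase.

B: How far have the bonds come at the saddle point?

A: For the terms, by bond order is meant the Wiberg bond order in the IAO basis, by charge the IAO charge, at B3LYP-D3(BJ)/def2-SVP. The calculation finds C7-C5 with a bond order of 0.33 at the transition state and S2-C1 with a bond order of 0.46. In terms of progress, C7-C5 has covered 34% of the way to its product bond order, and S2-C1 has covered 52% of the way to its product bond order. Overall, the two forming and breaking bonds have made 43% of their change in bond order on average.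

B: Where on the path does that put the transition state?

A: Regarding its position, the blind forecast that the transition state would be central holds: the saddle point is central.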